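Let us start with what is drawn on the board. The diene is `[CH2:9]=[CH:7][C:6](=[CH2:3])Br`, four carbons in a row, C3, C6, C7 and C9. The bromine sits on C6, an inner carbon, and both ends, C3 and C9, are plain methylene groups. The other partner is `[CH2:4]=[CH:5]C(=O)N(C)C`. Its alkene is C4 and C5, where C4 is the methylene end and C5 carries the dimethylamide carbonyl.

Now we join them up. C9-C5 forms and C3-C4 forms. C7-C6 rises to a double bond, while C9-C7, C6-C3 and C5-C4 each drop to a single bond. What we get is `CN(C)C(=O)[C@@H:5]1[CH2:9][CH:7]=[C:6](Br)[CH2:3][CH2:4]1`, a six-membered carbocycle with the bromine on the ring alkene carbon C6 and the amide group on the saturated carbon C5. At the transition state the reacting atoms form a ring of six atoms, and the shape we are looking at is exo, with the amide carbonyl s-cis to the C5-C4 double bond.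

How high would one put the barrier from the drawing alone? The forecaster reasoned that a tertiary amide should pull on its alkene only weakly, since the nitrogen lone pair was thought to feed into the carbonyl. The forecaster judged the bromine to be a slight brake on the diene, so the electronic pairing was expected to be only moderately good. For the reaction energy, the forecaster argued that two pi bonds would be traded for two sigma bonds in an unstrained ring, and that the substituents should change this little.

Before we write any energy down we fix our convention: the level is ωB97M-V/def2-TZVP//B3LYP-D3(BJ)/def2-SVP in the gas phase and the energies are given in electronic energy, unless something else is named; a barrier is counted from the separated molecules. With that settled, the calculation gives a barrier of 15.1 kcal/mol in electronic energy above the separated molecules at ωB97M-V/def2-TZVP//B3LYP-D3(BJ)/def2-SVP in the gas phase. On the height of the climb, the blind forecast of 21.5 kcal/mol for the barrier in electronic energy above the separated molecules at ωB97M-V/def2-TZVP//B3LYP-D3(BJ)/def2-SVP in the gas phase came out 6.4 kcal/mol too high. The other side of the diagram shows a reaction energy of -49.3 kcal/mol in electronic energy between the separate, relaxed molecules of the two sides at ωB97M-V/def2-TZVP//B3LYP-D3(BJ)/def2-SVP in the gas phase. The blind forecast of -40.0 kcal/mol for the reaction energy in electronic energy between the separate, relaxed molecules of the two sides at ωB97M-V/def2-TZVP//B3LYP-D3(BJ)/def2-SVP in the gas phase came out 9.3 kcal/mol too high.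

From where do we count? The two partners can also meet in a complex, and from that starting point we have a barrier of 19.0 kcal/mol in electronic energy above the complex of the two partners at ωB97M-V/def2-TZVP//B3LYP-D3(BJ)/def2-SVP in the gas phase.

Next we change the level and leave the geometries alone: keeping the structures of the saddle point and of the minima on both sides as B3LYP-D3(BJ)/def2-SVP gave them, the barrier in electronic energy above the separated molecules in the gas phase is 8.4 kcal/mol at B3LYP-D3(BJ)/def2-SVP, 7.6 kcal/mol at B3LYP-D3(BJ)/6-31G(d), 10.5 kcal/mol at M06-2X/6-31G(d), 14.1 kcal/mol at M06-2X/def2-TZVP and 15.1 kcal/mol at ωB97M-V/def2-TZVP.

The medium comes at the end. For the polar one, going from the gas phase to the SMD (solvation model based on density) continuum model of acetonitrile at B3LYP-D3(BJ)/def2-SVP, in electronic energy, raises the barrier, counted from the separated molecules, by 1.1 kcal/mol. For the other medium, going from the gas phase to the SMD (solvation model based on density) continuum model of toluene at B3LYP-D3(BJ)/def2-SVP, in electronic energy, moves the barrier, counted from the separated molecules, by 0.5 kcal/mol, which counts as about the same.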